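We begin with the groups that sit on the reacting atoms of the step on the board: `C[C@:6]12C[C@H](C(F)(F)F)[C@H:7]([N:5]=[N:4]1)[N:9]=[N:3]2>>C[C:6]1=[N:4][N:5]=[CH:7][C@@H](C(F)(F)F)C1.[N:9]#[N:3]`. C6 is a bridgehead carbon that carries a methyl group. C7 is the other bridgehead, and it carries a hydrogen. Next to C7 stands the ring carbon with the trifluoromethyl group, and a methylene carbon links that ring carbon to C6. Two azo bridges span the bridgeheads: N3 and N9 make up one, N4 and N5 the other. Each bridgehead holds one bond to each azo bridge: C6 to N3 and N4, C7 to N9 and N5.

Now we read the drawing from left to right and list what has to change. C6-N3 breaks and N9-C7 breaks. Both are carbon-nitrogen single bonds, and both belong to the same azo bridge. N3 and N9 leave as dinitrogen, `[N:9]#[N:3]`, with N3-N9 going from a double to a triple bond. In the other bridge, N5-N4 drops to a single bond, while C6-N4 rises to a double bond and C7-N5 rises to a double bond. What stays behind is `CC1=NN=C[C@@H](C(F)(F)F)C1`, a six-membered ring.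

The step drawn here, read from left to right, is a retro-Diels-Alder loss of dinitrogen from the bicyclic adduct of an azine and an alkene.

Before any number, let us go through what a forecaster expected from these drawings alone. The forecaster reasoned that the loss of so stable a small molecule should make the step strongly downhill. The forecaster concluded that the transition state should lie early. The forecaster judged that such an extrusion should be facile. It also guessed a figure for the barrier. The forecaster argued that the two breaking carbon-nitrogen bonds should be inequivalent. It reasoned that the tertiary carbon C6 should stabilize partial radical or cationic character as C6-N3 stretched. It reasoned that the trifluoromethyl group beside C7 should disfavor electron-deficient character at C7. The forecaster expected C6-N3 to run ahead, with N9-C7 lagging on the downhill slope. Even so, the forecaster pictured one concerted motion through one transition state, with no intermediate, and it expected a path in one stage.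

That leaves us four things to ask of the path: where the saddle point stands, how high it lies, how the two breaking bonds move relative to each other, and how many stages there are. Let us take them in the order in which we meet them as we walk from the reactant end.

Before we set off, a word on conventions: the level is B3LYP-D3(BJ)/def2-SVP in the gas phase and the energies are given in electronic energy, unless something else is named; a barrier is counted from the minimum at the reactant end of the path. Likewise, charges are IAO charges and bond orders are Wiberg bond orders in the IAO basis.

We put a pin in the climb and look at the two bonds that must break. 25% into the stretch of the path in which the bonds change, the electronic energy at B3LYP-D3(BJ)/def2-SVP in the gas phase stands at 9.0 kcal/mol above the minimum at the reactant end of the path; C6-N3 is 1.78 Å long (bond order 0.61), N9-C7 is 1.76 Å long (0.64).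

Where does the saddle point stand on this walk? The transition state lies at 30% of the stretch of the path in which the bonds change. The blind forecast that the transition state would be early does not hold: judged by how far the bond changes have come, the transition state is central.

How high does the path go there? The calculation arrives at a barrier in electronic energy above the minimum at the reactant end of the path at B3LYP-D3(BJ)/def2-SVP in the gas phase that comes to 9.3 kcal/mol. Beside it stands a barrier in electronic energy above the minimum at the reactant end of the path at ωB97M-V/def2-TZVP//B3LYP-D3(BJ)/def2-SVP in the gas phase that comes to 12.0 kcal/mol. On the height itself, the blind forecast of 17.0 kcal/mol for the barrier in electronic energy above the minimum at the reactant end of the path at B3LYP-D3(BJ)/def2-SVP in the gas phase came out 7.7 kcal/mol too high.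

Do C6-N3 and N9-C7 change one after the other? We mark on the board where each of them reaches its midpoint. C6-N3 reaches half of its change at 34% of the stretch of the path in which the bonds change, and N9-C7 reaches half of its change at 36% of that stretch. At the saddle point we can compare them directly: at the transition state, C6-N3 and N9-C7 are about equally far along. As for the sequence of the two bonds, the blind forecast that C6-N3 would change before N9-C7 along the path does not hold: along the path C6-N3 and N9-C7 change together. The forecast that the path would run in one stage holds: along the path the bonds change in one stage.

We move the pin to the far side of the saddle point and read the same two bonds once more. 96% into the stretch of the path in which the bonds change, the electronic energy at B3LYP-D3(BJ)/def2-SVP in the gas phase stands at 18.7 kcal/mol below the minimum at the reactant end of the path; C6-N3 is 2.45 Å long (bond order 0.05), N9-C7 is 2.44 Å long (0.06).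

At 96% of that stretch the path is not yet at its end: the energy there lies 18.3 kcal/mol above the minimum at the product end of the path. The whole step carries a reaction energy of -37.0 kcal/mol in electronic energy between the minima at the two ends of the path at B3LYP-D3(BJ)/def2-SVP in the gas phase.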